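The step is drawn as `O=C1CC[N+:8](=[CH2:2])[N-:9]1.C[C:6]#[C:3]c1cccc(Cl)c1>>C[C:6]1=[C:3](c2cccc(Cl)c2)[CH2:2][N:8]2CCC(=O)[N:9]21`. In `[CH2:2]=[N+:8]1CCC(=O)[N-:9]1`, the methylene carbon C2 carries two hydrogens and is double-bonded to N8, which bears the formal positive charge. N8 is singly bonded to N9, which bears the formal negative charge and stands next to the ring carbonyl group. Two methylene groups link that carbonyl carbon back to N8, and the ring has five atoms. In `C[C:6]#[C:3]c1cccc(Cl)c1`, the triple bond C3-C6 has a chlorophenyl ring on C3 and a methyl group on C6. Neither end of the triple bond carries hydrogen. The drawing of `C[C:6]1=[C:3](c2cccc(Cl)c2)[CH2:2][N:8]2CCC(=O)[N:9]12` has two new bonds: C2-C3 forms and N9-C6 forms. C2-N8 drops to a single bond, and the product keeps a double bond between C3 and C6, which still carry their aryl and methyl groups.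

As drawn, from left to right, this step is a 1,3-dipolar cycloaddition of an azomethine imine to an alkyne.

The forecaster reasoned that the carbonyl group beside N9 would delocalize the negative charge and stabilize the dipole. It reasoned that this stabilization would raise the barrier. It reasoned that the methyl and aryl groups on the alkyne would raise the barrier further. Turning a triple bond and a carbon-nitrogen double bond into two new sigma bonds and a conjugated carbon-carbon double bond should be strongly exothermic. The forecaster thought that the lost stabilization of the dipole and the closing of the bicyclic system should temper that release.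

Unless the sentence names something else, read every energy as electronic energy at ωB97M-V/def2-TZVP on geometries from B3LYP-D3(BJ)/def2-SVP in the gas phase and every barrier as measured from the separated molecules. For this step the calculation gives a barrier of 9.9 kcal/mol above the separated molecules, in electronic energy at ωB97M-V/def2-TZVP//B3LYP-D3(BJ)/def2-SVP in the gas phase. On the height of this saddle point, the blind forecast of 18.0 kcal/mol for the barrier in electronic energy above the separated molecules at ωB97M-V/def2-TZVP//B3LYP-D3(BJ)/def2-SVP in the gas phase lies 8.1 kcal/mol over the calculated value.

That figure belongs to one level of theory. Level after level on the same structures (the saddle point and the minima on both sides, from B3LYP-D3(BJ)/def2-SVP), the barrier in electronic energy above the separated molecules in the gas phase reads 6.0 kcal/mol at B3LYP-D3(BJ)/def2-SVP, 5.3 kcal/mol at B3LYP-D3(BJ)/6-31G(d), 7.7 kcal/mol at M06-2X/6-31G(d), 12.3 kcal/mol at ωB97X-D/def2-TZVP and 9.9 kcal/mol at ωB97M-V/def2-TZVP. Taking the level of the geometries as the reference, going from B3LYP-D3(BJ)/def2-SVP to B3LYP-D3(BJ)/6-31G(d)//B3LYP-D3(BJ)/def2-SVP, in electronic energy in the gas phase, moves the barrier, counted from the separated molecules, by 0.7 kcal/mol: the two values count as about the same. In a second comparison, going from B3LYP-D3(BJ)/def2-SVP to M06-2X/6-31G(d)//B3LYP-D3(BJ)/def2-SVP, in electronic energy in the gas phase, raises the barrier, counted from the separated molecules, by 1.7 kcal/mol. In a third, going from B3LYP-D3(BJ)/def2-SVP to ωB97X-D/def2-TZVP//B3LYP-D3(BJ)/def2-SVP, in electronic energy in the gas phase, raises the barrier, counted from the separated molecules, by 6.3 kcal/mol.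

Four continuum treatments of the surroundings come last. At B3LYP-D3(BJ)/def2-SVP, in electronic energy, a conductor-like polarizable continuum model of toluene in place of the gas phase raises the barrier, counted from the separated molecules, by 3.1 kcal/mol, and at B3LYP-D3(BJ)/def2-SVP, in electronic energy, the SMD (solvation model based on density) continuum model of toluene in place of the gas phase raises the barrier, counted from the separated molecules, by 3.1 kcal/mol. At B3LYP-D3(BJ)/def2-SVP, in electronic energy, a conductor-like polarizable continuum model of acetonitrile in place of the gas phase raises the barrier, counted from the separated molecules, by 5.9 kcal/mol, and at B3LYP-D3(BJ)/def2-SVP, in electronic energy, the SMD (solvation model based on density) continuum model of acetonitrile in place of the gas phase raises the barrier, counted from the separated molecules, by 5.7 kcal/mol.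

The path ends in the product. The step shows a -48.4 kcal/mol reaction energy between the minima at the two ends of the path, in electronic energy at ωB97M-V/def2-TZVP//B3LYP-D3(BJ)/def2-SVP in the gas phase. The same minima give a -48.2 kcal/mol reaction energy between the minima at the two ends of the path, in electronic energy at B3LYP-D3(BJ)/def2-SVP in the gas phase. The step also has a -58.7 kcal/mol reaction energy between the separate, relaxed molecules of the two sides, in electronic energy at ωB97M-V/def2-TZVP//B3LYP-D3(BJ)/def2-SVP in the gas phase. The blind forecast of -48.0 kcal/mol for the reaction energy in electronic energy between the separate, relaxed molecules of the two sides at ωB97M-V/def2-TZVP//B3LYP-D3(BJ)/def2-SVP in the gas phase lies 10.7 kcal/mol over the calculated value.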